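In `O=C1CC[N+:9](=[CH2:2])[N-:3]1`, a methylene group, C2, is double-bonded to the ring nitrogen N9, which carries a formal positive charge, while its neighbour in the five-membered ring, N3, carries a formal negative charge and is also bonded to the ring carbonyl carbon. In `CN(C)C(=O)[C:6]#[CH:7]`, C6 of the alkyne bears a dimethylamide group through that group's carbonyl carbon, and C7 at the other end of the triple bond bears one hydrogen. The product side is `CN(C)C(=O)[C:6]1=[CH:7][CH2:2][N:9]2CCC(=O)[N:3]21`. The step drawn here, read from left to right, is a 1,3-dipolar cycloaddition of an azomethine imine to an alkyne. The first reactant is a cyclic molecule with two formal charges of opposite sign on adjacent nitrogens, and the second is an open-chain amide of a terminal alkyne. The product is an uncharged bicycle in which two five-membered rings share N3 and N9. On the product side, C2-C7 is a new bond between the methylene carbon and the hydrogen-bearing alkyne carbon, and N3-C6 is a new bond between the anionic nitrogen of the reactant and the amide-bearing carbon. C2-N9 drops to a single bond, and C7-C6 drops to a double bond. In the product, C6 carries the dimethylamide group, N3 and its double bond to C7.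

All energies are electronic energies in the gas phase; the geometries come from B3LYP-D3(BJ)/def2-SVP and stay the same at both levels; a reaction energy is the difference between the separate, relaxed molecules of the two sides. This step's reaction energy reads -61.8 kcal/mol at B3LYP-D3(BJ)/def2-SVP and -60.1 kcal/mol at ωB97M-V/def2-TZVP; the shift is +1.7 kcal/mol. In this class, with 137 steps counted, the shift has a median of +1.7 kcal/mol, eight of ten from +0.7 kcal/mol to +2.8 kcal/mol; this step is among those counted and lies inside that span. For a further step of this class, add 1.7 kcal/mol to the value at B3LYP-D3(BJ)/def2-SVP, and the result estimates that step's reaction energy at ωB97M-V/def2-TZVP, with a margin of 1.1 kcal/mol (how far that span reaches from its median); it is the shift's spread that the margin measures: how near either level comes to the true value is another matter. Worked on this step, -61.8 kcal/mol plus 1.7 kcal/mol makes -60.1 kcal/mol: the value at ωB97M-V/def2-TZVP, to the tenth.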